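`C/[N:9]=[C:1](\C)[NH:3][CH2:6]O`

Question: for the shift of the hydroxymethyl carbon C6 from N3 to N9 in `C/[N:9]=[C:1](\C)[NH:3][CH2:6]O`, giving `[H]/[N:3]=[C:1](/C)[N:9](C)[CH2:6]O`, how high is the barrier, how long are the two changing bonds at the saddle point, and what kind of transition state is it?

The forecaster could see the two drawn structures, the bonds that change, the method and the medium. It could see no energy, no distance and no bond order. What the drawings show is this. In the reactant C6 is bonded to N3 and carries a hydroxyl group, and N9 carries a methyl group and is double-bonded to C1. Between reactant and product C6-N9 forms and C6-N3 breaks. In the product N9 bears both the methyl group and C6, and N3 keeps only its hydrogen. The reacting atoms C6, N3, C1 and N9 make up a ring of four atoms at the saddle point.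

The forecaster reasoned that a saturated carbon bridging both nitrogens in so small a ring would overlap poorly with the two at once, and that this should be costly. It thought that the hydroxyl oxygen would support positive character on C6 when both bonds to nitrogen are stretched. It also argued that the remaining nitrogen-carbon-nitrogen unit would spread its negative charge over both nitrogens, which should bring the cost down again. On the geometry, the forecaster judged the two sides to be close in energy, so it expected C6 to sit about equally distant from N3 and N9. It guessed that both partial bonds would be stretched, with the departing bond slightly the shorter of the two. The forecaster concluded that the transition state should be central.

Now the calculation, beginning with the geometry. The saddle point shows 2.23 Å for C6-N9 and 2.37 Å for C6-N3 at the transition state. The guess that the departing bond would be the shorter of the two did not hold. A word on definitions: the bond orders are of Wiberg's kind, in the IAO basis and the charges are IAO charges, at B3LYP-D3(BJ)/def2-SVP on the data set's geometries. The calculation gives a bond order of 0.36 for C6-N9 at the transition state and a bond order of 0.27 for C6-N3. On how far each has come: C6-N9 has made 35% of its change in bond order, and C6-N3 has made 74% of its change in bond order. For the pair, the two forming and breaking bonds have made 55% of their change in bond order on average. The charges at the migrating carbon and the two nitrogens come out as 0.10 e on C6, -0.53 e on N3 and -0.41 e on N9.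

For the energies, what follows is electronic energy at B3LYP-D3/TZVP in the gas phase wherever nothing else is named, with each barrier counted from the reactant as the data set optimised it on its own. Bond orders and charges are ours, at B3LYP-D3(BJ)/def2-SVP on the geometries of the RGD1 data set; the energies are that set's own, at B3LYP-D3/TZVP; the set assigned the saddle point to this reaction with a trained classifier, and it reports no path followed from it at a DFT level. The calculation gives a barrier of 67.1 kcal/mol in electronic energy at B3LYP-D3/TZVP in the gas phase (above the reactant as the data set optimised it on its own). Between the two sides it gives a reaction energy of 6.1 kcal/mol in electronic energy at B3LYP-D3/TZVP in the gas phase (between the molecules of the two sides, each as the data set optimised it on its own). At this level the calculation puts the product further above the reactant than the guess of "close in energy" suggested. For the way back it gives a 61.0 kcal/mol reverse barrier in electronic energy at B3LYP-D3/TZVP in the gas phase (above the product as the data set optimised it on its own).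

The verdicts, item by item. On the forming bond: the blind forecast of 2.12 Å for C6-N9 at the transition state was 0.11 Å too short, which counts as a hit. On the breaking bond: the forecast of 2.05 Å for C6-N3 was 0.32 Å too short. On the kind of transition state: the blind forecast that the transition state would be central holds: this is a central transition state. On the height of the barrier: the blind forecast of 41.0 kcal/mol for the barrier in electronic energy at B3LYP-D3/TZVP in the gas phase (above the reactant as the data set optimised it on its own) was 26.1 kcal/mol too low.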